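Student: When someone quotes the barrier of this cycloaddition, which number do they mean?

Tutor: Start with the molecules as drawn. In `Fc1ccc([C:4]#[N+:9][O-:5])cc1` the carbon C4 carries a benzene ring with a fluorine at the opposite position, and C4 is triply bonded to N9, which bears a positive formal charge and holds the negatively charged O5. In `C1[CH:1]=[CH:2]1` the atoms C1 and C2 share a double bond inside a ring of three carbons, bridged by one methylene group. In the product `Fc1ccc([C:4]2=[N:9][O:5][C@@H:2]3C[C@H:1]23)cc1` two new bonds appear: C4-C1 forms and O5-C2 forms. C4-N9 drops to a double bond, and C1-C2 drops to a single bond. The reacting atoms form a ring of five atoms at the transition state.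

How high is that saddle point, and how does its height depend on the kind of energy you quote? A convention comes before any value: energies are given in electronic energy at ωB97M-V/def2-TZVP//B3LYP-D3(BJ)/def2-SVP in the gas phase, unless something else is named, and a barrier is counted from the separated molecules. The optimised saddle point has a barrier in electronic energy above the separated molecules at ωB97M-V/def2-TZVP//B3LYP-D3(BJ)/def2-SVP in the gas phase that comes to 9.4 kcal/mol.

Now walk through the kinds of energy one at a time. Zero-point energy is the vibrational energy that a molecule keeps even in its lowest vibrational state. As for its effect, going from electronic energy to electronic energy with zero-point energy at B3LYP-D3(BJ)/def2-SVP in the gas phase moves the barrier, counted from the separated molecules, by 0.8 kcal/mol, which counts as about the same. Next comes the thermal correction: going from electronic energy to enthalpy at B3LYP-D3(BJ)/def2-SVP in the gas phase moves the barrier, counted from the separated molecules, by 0.3 kcal/mol, which counts as about the same. What happens at the step to free energy? There, going from electronic energy to free energy (harmonic, 1 atm) at B3LYP-D3(BJ)/def2-SVP in the gas phase raises the barrier, counted from the separated molecules, by 11.9 kcal/mol. In the calculation this appears as a barrier in free energy (harmonic, 1 atm) above the separated molecules at ωB97M-V/def2-TZVP//B3LYP-D3(BJ)/def2-SVP in the gas phase that comes to 21.3 kcal/mol. How are the low vibrational modes handled? With the other treatment the same saddle point shows a barrier in free energy (low modes after Grimme, 1 atm) above the separated molecules at ωB97M-V/def2-TZVP//B3LYP-D3(BJ)/def2-SVP in the gas phase that comes to 21.7 kcal/mol. The remaining choice is the standard state. With the harmonic treatment kept, the same saddle point has a barrier in free energy (harmonic, 1 M) above the separated molecules at ωB97M-V/def2-TZVP//B3LYP-D3(BJ)/def2-SVP in the gas phase that comes to 19.4 kcal/mol.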